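The methoxy member: `CO[C@@H:6]([CH2:7][CH:1]=[CH2:9])[CH:8]=[CH2:3]>>CO/[CH:6]=[CH:8]\[CH2:3][CH2:9][CH:1]=[CH2:7]`. The isopropyl member: `CC(C)[C@H:6]([CH2:7][CH:1]=[CH2:9])[CH:8]=[CH2:3]>>CC(C)/[CH:6]=[CH:8]\[CH2:3][CH2:9][CH:1]=[CH2:7]`. Taken from left to right as drawn, the one reaction is a Cope rearrangement and so is the other.

One group is swapped: the methoxy member has a methoxy group on C6, the isopropyl member an isopropyl group on that same atom. Left-hand side of each: an open chain in which C6 carries that group, a hydrogen, a vinyl arm of C8 and C3, and an allyl arm running C7, C1, C9. Right-hand side of each: an open chain again, running C6, C8, C3, C9, C1, C7, with the group on C6 and a terminal double bond at C7. New on the right: the C9-C3 bond, between the two terminal carbons of the left-hand side. Lost from the left: C7-C6. C1-C7 and C6-C8 are double bonds on the right and single on the left; C9-C1 and C8-C3 are double on the left and single on the right. The group sits directly on C6 on both sides, an atom whose bonds change: a saturated carbon on the left, a carbon of the C6-C8 double bond on the right.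

The reaction energies compared are electronic ones, for the gas phase; one definition serves both members: right-hand side less left-hand side, taken between the reactant and the product, each at its lowest located minimum; the same structures, those optimised at B3LYP-D3(BJ)/def2-SVP, are used at both levels; lower means more negative or less positive, and a lower member is named only where the two differ by more than 1.0 kcal/mol. The methoxy member's reaction energy at B3LYP/def2-SVP amounts to -2.4 kcal/mol, the isopropyl member's to -4.0 kcal/mol; the difference comes to 1.6 kcal/mol, and the lower value belongs to the isopropyl member. The methoxy member has a reaction energy of -3.1 kcal/mol at B3LYP-D3(BJ)/def2-SVP, the isopropyl member one of -1.4 kcal/mol; the two differ by 1.7 kcal/mol, with the methoxy member the lower. The difference, the isopropyl member's reaction energy less the methoxy member's, is what a formal exchange would cost or give: the isopropyl member's reaction forwards together with the methoxy member's backwards. As the level changes, the methoxy member's reaction energy shifts by -0.7 kcal/mol, the isopropyl member's by +2.6 kcal/mol: the difference goes from -1.6 kcal/mol to +1.7 kcal/mol, a change of 3.3 kcal/mol. For 249 pairs from 192 reactions of the class, this change of level shifts a reaction energy by 1.2 kcal/mol and the difference within a pair by 0.9 kcal/mol, median sizes; in eight pairs out of ten the difference changes by at most 1.7 kcal/mol; for the 201 pairs that can be ranked at B3LYP/def2-SVP, the ranking at B3LYP-D3(BJ)/def2-SVP is the same in 160, reversed in 2 and too close to call in 39; this pair was itself counted. For one more pair from the class, take the difference as it stands at B3LYP/def2-SVP and use that value at B3LYP-D3(BJ)/def2-SVP: eight pairs out of ten stay within 1.7 kcal/mol; of the 201 ranked pairs the ranking survives in 160; single reaction energies are shifted more, but less than twice as much: 1.2 kcal/mol against 0.9 kcal/mol in the median; agreement between the two settings is counted; the accuracy of either level is a separate matter. Held against that rule, this pair's difference changes by 3.3 kcal/mol, outside the rule's 1.7 kcal/mol; the ranking is reversed: the isopropyl member lies lower at B3LYP/def2-SVP, the methoxy member at B3LYP-D3(BJ)/def2-SVP.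

How often such an estimate holds was counted on some computed cases of the class; for further cases it may hold less often.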